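The groups around the reacting atoms can be read directly from `COC(=O)C[C@H:6](C(C)C)[C:7](=O)[CH:9]=[N+:8]=[N-:2]>>COC(=O)C[C@H:6](C(C)C)[CH:9]=[C:7]=O.[N:8]#[N:2]`. The step drawn here, read from left to right, is a Wolff rearrangement. The reactant, `COC(=O)C[C@@H:6]([C:7](=O)[CH:9]=[N+:8]=[N-:2])C(C)C`, is a diazo ketone with a methyl ester at the other end of its chain. C6 is a stereocentre that bears one hydrogen, an isopropyl group, a methylene group linking it to the methyl ester, and C7. C7 is a ketone carbonyl carbon, bonded to its oxygen, to C6 and to C9. C9 bears one hydrogen and is doubly bonded to N8, which is also doubly bonded to the terminal N2. N8 carries a formal positive charge and N2 a formal negative charge. C9, N8 and N2 make up the diazo group.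

The reacting set is three carbons and two nitrogens: C6, C7, C9, N8 and N2. None of the bonds of the ester group or the isopropyl group changes between the two sides. Two bonds break. C9-N8 breaks, which releases N8 and N2 as a separate molecule, and C6-C7 breaks, which parts C6 from the carbonyl carbon. One new bond forms, C6-C9. C7-C9 rises to a double bond. N8-N2, drawn as a double bond in the reactant, is a triple bond in `N#N`, which carries no formal charges. One molecule on the left gives two on the right.

The organic product, `COC(=O)C[C@@H:6]([CH:9]=[C:7]=O)C(C)C`, is a ketene: C9 now bears C6 and one hydrogen, and C7 is doubly bonded to both C9 and its oxygen. At the stereocentre, the drawn configuration places C9 in the product where C7 stands in the reactant.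

Both barriers count from the reactant at its lowest located minimum, at B3LYP-D3(BJ)/def2-SVP, with geometries and harmonic frequencies of that level, as an ideal gas at 298.15 K and 1 atm; in this class one molecule passes through the saddle point. The Gibbs free energy of activation is the electronic barrier plus the changes in zero-point energy and thermal enthalpy, plus the entropy term, which is minus the temperature times the change in entropy. In electronic energy 42.4 kcal/mol, in free energy 37.3 kcal/mol: this reaction's correction comes to -5.1 kcal/mol. The entropy term alone comes to -2.1 kcal/mol: a single molecule keeps its translation and nearly all its rotation on the way to the saddle point. 104 reactions counted for the class: a median correction of -4.9 kcal/mol, four in five between -5.6 kcal/mol and -3.6 kcal/mol; here it lies inside that range. For a further reaction of the class: its electronic barrier less 4.9 kcal/mol, margin 1.3 kcal/mol: enough in at least four of five counted reactions. What the median correction gives here, 37.5 kcal/mol, misses the computed 37.3 kcal/mol by 0.2 kcal/mol: inside the margin. This step's electronic barrier is better taken from ωB97M-V/def2-TZVP, which on the same geometries gives 32.3 kcal/mol.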